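Let us put on the board what the forecaster could see, and what it could not. It had the two drawn structures, `C[n:7]1[c:8](N)[cH:1][c-:6][nH+:5]1` and `C/[N:7]=[C:8](\N)[CH:1]=[C:6]=[NH:5]`, the list of bonds that change, and the questions. It had no number from any calculation.

We read the drawing ourselves. The reactant is a ring of five atoms. C6 carries the formal negative charge, and its neighbour N5 carries a hydrogen and the formal positive charge. N7 bears the methyl group, C8 bears the amino group, and C1 bears a hydrogen. In the product the ring is open and the formal charges are gone. N7-N5 breaks, and that is the only bond that is cut. The chain that remains runs from N7 through C8, C1 and C6 to N5.

Now the forecast. The forecaster pictured the lone pair on C6 pushing toward N5 while N5 lets go of N7. On the cost side, the forecaster reasoned that the ring is a comfortable starting point. It thought that giving up the cyclic delocalization and stretching the nitrogen-nitrogen bond should cost real energy. On the other side, the forecaster argued that nitrogen-nitrogen single bonds are weak and that the push from C6 is strong. It also expected the loss of charge separation and the amino group on C8 to help. From this balance the forecaster expected a barrier below that of a plain homolysis and above that of a conformational change. For the geometry, the forecaster thought that the nitrogen-nitrogen bond would have to stretch a good way before the cumulene end takes over. It expected the rehybridization at N5 and C6 to trail the stretch, so it guessed a transition state in the middle of the path.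

Then the calculation, geometry to begin with. It gives N7-N5 at 1.41 Å at the reactant end of the path, and at the saddle point N7-N5 at 1.81 Å at the transition state. The reacting atoms still form a ring of five atoms there, and the motion across the top has a single imaginary frequency of 382i cm-1. How far has the electronic change gone? A word on the measures: the bond orders are of Wiberg's kind, in the IAO basis and the charges are IAO charges, at B3LYP-D3(BJ)/def2-SVP. The calculation finds N7-N5 with a bond order of 0.53 at the transition state, and N7-N5 stands at 47% of its change in bond order. Around the rest of the ring it gives C8-N7 with a bond order of 1.42, C8-C1 with a bond order of 1.22 and C1-C6 with a bond order of 1.52. At the cumulene end it gives N5-C6 with a bond order of 1.73. For the path as a whole, along the path the bonds change in one stage. The two nitrogen atoms that part are worth a look as well. The calculation has N7 with a charge of -0.09 e at the reactant end of the path and N5 with a charge of -0.14 e. At the top it has N7 with a charge of -0.24 e at the transition state and N5 with a charge of -0.21 e.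

Now we need energies, and a convention for them: what follows is electronic energy at M06-2X/def2-TZVP on geometries from B3LYP-D3(BJ)/def2-SVP in the gas phase wherever nothing else is named, with each barrier counted from the minimum at the reactant end of the path. For the climb, the same saddle point gives a barrier in electronic energy above the minimum at the reactant end of the path in the gas phase of 9.2 kcal/mol at B3LYP-D3(BJ)/def2-SVP, 14.0 kcal/mol at ωB97M-V/def2-TZVP and 14.4 kcal/mol at M06-2X/def2-TZVP. On the far side of the saddle point the calculation gives a reaction energy of -26.9 kcal/mol in electronic energy between the minima at the two ends of the path at M06-2X/def2-TZVP//B3LYP-D3(BJ)/def2-SVP in the gas phase.

That leaves the verdicts, item by item. On the breaking bond: the blind forecast of 1.95 Å for N7-N5 at the transition state came out 0.14 Å too long, which counts as a hit. On where the saddle point stands along the path: the blind forecast that the transition state would be central holds: the saddle point is central. On the height of the climb: the blind forecast of 26.0 kcal/mol for the barrier in electronic energy above the minimum at the reactant end of the path at M06-2X/def2-TZVP//B3LYP-D3(BJ)/def2-SVP in the gas phase came out 11.6 kcal/mol too high.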